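`C1C[N+:2]([O-:9])=[CH:1]C1.C[C:3](CO)=[CH2:8]>>C[C@:3]1(CO)[O:9][N:2]2CCC[C@@H:1]2[CH2:8]1`

`C1C[N+:2]([O-:9])=[CH:1]C1.C[C:3](C(F)(F)F)=[CH2:8]>>C[C@@:3]1(C(F)(F)F)[O:9][N:2]2CCC[C@H:1]2[CH2:8]1`

One class holds both reactions shown: taken from left to right as drawn, either one is a 1,3-dipolar cycloaddition of a nitrone to an alkene.

Both reactions use the same nitrone on the left-hand side, `C1C[N+:2]([O-:9])=[CH:1]C1`: a five-membered ring with a double bond from C1 to N2, a formal plus charge on N2, and O9 on N2 with a formal minus charge. Each has an alkene as its partner. In the hydroxymethyl member that is `C[C:3](CO)=[CH2:8]`, in the trifluoromethyl member `C[C:3](C(F)(F)F)=[CH2:8]`. In each, C8 is a bare methylene end, double-bonded to C3, and C3 carries a methyl group and one other group. On the right-hand side stands a single molecule: `C[C@:3]1(CO)[O:9][N:2]2CCC[C@@H:1]2[CH2:8]1` for the hydroxymethyl member, `C[C@@:3]1(C(F)(F)F)[O:9][N:2]2CCC[C@H:1]2[CH2:8]1` for the trifluoromethyl member.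

Set against the left-hand side, each product has two new bonds, C1-C8 and O9-C3. C1-N2 drops to a single bond, and so does C8-C3. The formal charges are gone. N2, O9, C3, C8 and C1 now make a second five-membered ring, fused to the nitrone's ring along C1-N2. The one group that changes is that other group on C3: hydroxymethyl in one member, trifluoromethyl in the other. On both sides of each reaction it stands directly on C3, an atom whose bonds change.

Gas phase and electronic energy are common to the four reaction energies; reactants and products keep the structures optimised at B3LYP-D3(BJ)/def2-SVP, at whichever level their energy is computed; which member has the lower, that is the more negative, reaction energy is said only for differences above 1.0 kcal/mol; both reaction energies are defined alike: the difference between the separate, relaxed molecules of the two sides, with the left-hand side subtracted.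

Taken at B3LYP-D3(BJ)/def2-SVP, the reaction energy is -35.9 kcal/mol in the hydroxymethyl member's case and -30.4 kcal/mol in the trifluoromethyl member's; the hydroxymethyl member's reaction energy is the lower of the two, by 5.5 kcal/mol.

At B3LYP-D3(BJ)/def2-TZVP the hydroxymethyl member shows a reaction energy of -27.2 kcal/mol, the trifluoromethyl member one of -22.5 kcal/mol: a difference of 4.7 kcal/mol, and the hydroxymethyl member lies lower.

The trifluoromethyl member's reaction energy less the hydroxymethyl member's equals the energy of an exchange on paper, in which the trifluoromethyl member's reaction runs forwards and the hydroxymethyl member's backwards.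

As the level changes, the hydroxymethyl member's reaction energy shifts by +8.7 kcal/mol, the trifluoromethyl member's by +7.9 kcal/mol; with its sign, the difference is +5.5 kcal/mol before and +4.7 kcal/mol after the change, 0.8 kcal/mol apart.

Within the class (542 counted pairs from 654 reactions), the median sizes are 7.4 kcal/mol for the shift of a reaction energy and 0.6 kcal/mol for the change of a difference; in eight pairs out of ten the change stays at 1.2 kcal/mol or less; a lower member is named at B3LYP-D3(BJ)/def2-SVP in 389 pairs; at B3LYP-D3(BJ)/def2-TZVP that member stays lower in 358, gives way in none, and the call is too close in 31; the pairs counted for the class include this pair.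

In the case of one more pair from this class, the difference at B3LYP-D3(BJ)/def2-SVP is kept as the estimate at B3LYP-D3(BJ)/def2-TZVP, with 1.2 kcal/mol either way covering eight cases out of ten; the lower member stays the lower in 358 of 389 pairs that can be ranked; single reaction energies are shifted at least twice as much, 7.4 kcal/mol against 0.6 kcal/mol in the median; agreement between the two settings is counted; the accuracy of either level is a separate matter.

Held against that rule, this pair's difference changes by 0.8 kcal/mol, within the rule's 1.2 kcal/mol; at B3LYP-D3(BJ)/def2-SVP as at B3LYP-D3(BJ)/def2-TZVP, the lower reaction energy belongs to the hydroxymethyl member.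

How often such an estimate holds was counted on some computed cases of the class; for further cases it may hold less often.

B3LYP-D3(BJ)/def2-TZVP puts the reaction energies too high: on the same geometries ωB97M-V/def2-TZVP gives -39.2 kcal/mol for the hydroxymethyl member and -35.1 kcal/mol for the trifluoromethyl member.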